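`[H]/[O+:1]=[C-:4]\[CH2:7]C`

Notes to self on a hydrogen shift. The ring in which the bonds change is a ring of three atoms at the saddle point: C4, C7 and H7. The step as drawn is `[H]/[O+:1]=[C-:4]\[CH2:7]C>>C/[CH:7]=[CH:4]/[OH:1]`. In the reactant `[H]/[O+:1]=[C-:4]\[CH2:7]C`, C4 carries the formal negative charge and is drawn with a double bond to O1, which carries the formal positive charge and its own hydrogen. C7 is the neighbouring carbon; it holds a methyl group and H7. H7 moves over from C7 to C4. In bond terms, C7-H7 breaks and C4-H7 forms. In the drawn structures C4-O1 drops to a single bond and C4-C7 rises to a double bond, and the formal charges are gone in the product `C/C=C/O`.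

The geometries, meaning the saddle point and the minima on both sides of it, were optimised at B3LYP-D3(BJ)/def2-SVP. Every other level here is a single point on those geometries.

What I want to keep for later: how high is the climb for this hydrogen shift, and how much does the number move when the level changes? Convention before any energy: barriers are counted from the minimum at the reactant end of the path; unless something else is named they are given in electronic energy, in the gas phase, at B3LYP-D3(BJ)/def2-SVP.

Shifts come ahead of the absolute values, taking the levels by name. Leaving out the dispersion term and keeping the basis set: in electronic energy in the gas phase, the change from B3LYP-D3(BJ)/def2-SVP to B3LYP/def2-SVP//B3LYP-D3(BJ)/def2-SVP moves the barrier, counted from the minimum at the reactant end of the path, by 0.2 kcal/mol, which counts as about the same. Next level in line: in electronic energy in the gas phase, the change from B3LYP-D3(BJ)/def2-SVP to M06-2X/def2-TZVP//B3LYP-D3(BJ)/def2-SVP moves the barrier, counted from the minimum at the reactant end of the path, by 0.5 kcal/mol, which counts as about the same. Then the remaining one: in electronic energy in the gas phase, the change from B3LYP-D3(BJ)/def2-SVP to ωB97M-V/def2-TZVP//B3LYP-D3(BJ)/def2-SVP moves the barrier, counted from the minimum at the reactant end of the path, by 0.5 kcal/mol, which counts as about the same.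

Now the barriers themselves, same order of levels. For this saddle point, the barrier in electronic energy above the minimum at the reactant end of the path in the gas phase, always with the saddle point and the minima on both sides as optimised at B3LYP-D3(BJ)/def2-SVP, comes to 21.7 kcal/mol at B3LYP-D3(BJ)/def2-SVP, 21.6 kcal/mol at B3LYP/def2-SVP, 21.3 kcal/mol at M06-2X/def2-TZVP and 22.2 kcal/mol at ωB97M-V/def2-TZVP.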